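I start with what the forecaster could see. It had the two drawn structures, the bonds that change, the level and the medium. It had no energy, no length, no bond order.

I look at the same drawing. The reactant is `CC(C)(O)C(O)CC(N)=O` and the product is `CC(C)(O)C(N)(O)CC=O`. With labels the whole step is `C[C:6](C)(O)[CH:8](C[C:9](N)=[O:3])[OH:2]>>C[C:6](C)(O)[C:9](N)(C[CH:8]=[O:2])[OH:3]`. C6 carries two methyl groups and a hydroxyl group. C8 is the carbinol carbon next to it, with the hydroxyl group O2-H2 on it. One methylene group away sits C9, the amide carbon, with O3 double-bonded to it. I go through the changes one by one. C6-C8 breaks. C6-C9 forms. O2-H2 breaks. O3-H2 forms. C8-O2 rises to a double bond. C9-O3 drops to a single bond. The outcome is an aldehyde at C8 and a carbon at C9 that bears an amino group and a hydroxyl group. The reacting atoms form a ring of six atoms at the transition state.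

Now the forecaster's reasoning. The forecaster pictured a carbon shift and a proton relay fused into one cyclic transition state. It reasoned that the substituents on the migrating carbon would steady the partial positive charge that it should bear in transit. It thought that the nitrogen lone pair of the amide would resist addition at the carbonyl carbon. The forecaster argued that the product would give up amide conjugation, so the step should be uphill. From an uphill cyclic rearrangement without a medium to help, it expected a large barrier. The forecaster inferred that an endothermic step should have a transition state like the product. The new carbon-carbon bond should then be fairly developed, and the proton should be past the midpoint on its way to the amide oxygen.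

I turn to the optimised saddle point and take the geometry before anything else. For the new carbon-carbon bond I find C6-C9 at 2.44 Å at the transition state, against C6-C9 at 1.58 Å at the product end of the path. The blind forecast of 2.05 Å for C6-C9 at the transition state came out 0.39 Å too short. The leaving partner comes next: the structure has C6-C8 at 2.49 Å, against C6-C8 at 1.55 Å at the reactant end of the path. Now the proton. On the side of the amide oxygen the saddle point shows O3-H2 at 1.02 Å at the transition state. On that distance, the forecast of 1.15 Å for O3-H2 came out 0.13 Å too long, which counts as a hit. On the side it leaves, the geometry has O2-H2 at 1.57 Å.

Lengths are one measure. I want bond orders as well, and a word on what they mean here: the bond orders are of Wiberg's kind, in the IAO basis and the charges are IAO charges. For the two bonds to the proton, O2-H2 has made 86% of its change in bond order at the transition state, and O3-H2 has made 83% of its change in bond order. For the two bonds at the migrating carbon, C6-C8 has made 76% of its change in bond order, while C6-C9 has made 29% of its change in bond order. Over the set, the four forming and breaking bonds have made 69% of their change in bond order on average. Where on the path does the saddle point sit, then? The blind forecast that the transition state would be late holds: this is a late transition state.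

What remains is the height. The convention comes before the number: barriers are counted from the minimum at the reactant end of the path; unless something else is named they are given in electronic energy, in the gas phase, at B3LYP-D3(BJ)/def2-SVP. The two ends of the path differ by a reaction energy in electronic energy between the minima at the two ends of the path at B3LYP-D3(BJ)/def2-SVP in the gas phase that comes to 23.6 kcal/mol. Single points on the same structures yield a barrier of 81.5 kcal/mol in electronic energy above the minimum at the reactant end of the path at M06-2X/def2-TZVP//B3LYP-D3(BJ)/def2-SVP in the gas phase. A second check of the same kind returns a barrier of 81.2 kcal/mol in electronic energy above the minimum at the reactant end of the path at ωB97M-V/def2-TZVP//B3LYP-D3(BJ)/def2-SVP in the gas phase. At the level of the geometry itself the climb comes out as a barrier of 73.1 kcal/mol in electronic energy above the minimum at the reactant end of the path at B3LYP-D3(BJ)/def2-SVP in the gas phase. Against this value, the blind forecast of 44.0 kcal/mol for the barrier in electronic energy above the minimum at the reactant end of the path at B3LYP-D3(BJ)/def2-SVP in the gas phase came out 29.1 kcal/mol too low.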